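`CC[C@@H:1](C(F)(F)F)[C:7](=O)[CH:4]=[N+:6]=[N-:9]>>CC[C@@H:1](C(F)(F)F)[CH:4]=[C:7]=O.[N:6]#[N:9]`

`CC[C@@H:1](CC(C)C)[C:7](=O)[CH:4]=[N+:6]=[N-:9]>>CC[C@@H:1](CC(C)C)[CH:4]=[C:7]=O.[N:6]#[N:9]`

The two reactions shown share their class: either one, taken from left to right as drawn, is a Wolff rearrangement.

The trifluoromethyl member and the isobutyl member share their reacting core: C1 carries an ethyl group and a hydrogen and is bonded to the carbonyl carbon C7, and C7 is bonded to C4, which bears one hydrogen and the diazo unit made of N6 and N9. That diazoketone is the entire left-hand side of each reaction. The right-hand side of each holds two molecules: a ketene and free nitrogen, the latter built from N6 and N9. C1-C4 forms, a bond the left-hand side does not have. C1-C7 breaks, and C4-N6 breaks. C7-C4 rises to a double bond, which gives the ketene unit of C4, C7 and the oxygen. N6-N9, drawn double on the left-hand side, is a triple bond on the right-hand side. The one group that is changed is the group on C1: trifluoromethyl in the trifluoromethyl member, isobutyl in the isobutyl member. On both sides of each reaction it sits directly on C1, an atom whose bonds change. C1 links it to C7 on the left-hand side and to C4 on the right-hand side.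

A reaction energy is, for both members, the difference between the separate, relaxed molecules of the two sides, left-hand side subtracted from right-hand side; neither the kind of energy nor the medium changes: each number is an electronic reaction energy in the gas phase; reactants and products keep the structures optimised at B3LYP-D3(BJ)/def2-SVP, at whichever level their energy is computed; lower means more negative or less positive, and a lower member is named only where the two differ by more than 1.0 kcal/mol. The trifluoromethyl member's reaction energy at B3LYP-D3(BJ)/def2-SVP amounts to -23.2 kcal/mol, the isobutyl member's to -21.6 kcal/mol: a difference of 1.6 kcal/mol, and the trifluoromethyl member lies lower. At ωB97M-V/def2-TZVP the reaction energy of the trifluoromethyl member is -35.0 kcal/mol and that of the isobutyl member -32.4 kcal/mol: the trifluoromethyl member is lower in reaction energy by 2.6 kcal/mol. On paper, the isobutyl member's reaction forwards and the trifluoromethyl member's backwards add up to an exchange, whose energy is the isobutyl member's reaction energy less the trifluoromethyl member's. From B3LYP-D3(BJ)/def2-SVP to ωB97M-V/def2-TZVP, -11.8 kcal/mol is the shift of the trifluoromethyl member's reaction energy and -10.8 kcal/mol that of the isobutyl member's; the difference reads +1.6 kcal/mol at B3LYP-D3(BJ)/def2-SVP and +2.6 kcal/mol at ωB97M-V/def2-TZVP and so changes by 1.0 kcal/mol. For this class the count runs over 135 pairs, which draw on 108 reactions: one reaction energy shifts by 11.5 kcal/mol and a pair's difference by 0.3 kcal/mol (median sizes); in eight pairs out of ten the difference changes by 0.9 kcal/mol at most; for the 63 pairs that can be ranked at B3LYP-D3(BJ)/def2-SVP, the ranking at ωB97M-V/def2-TZVP is the same in 55, reversed in none and too close to call in 8; the pairs counted for the class include this pair. In the case of one more pair from this class, estimate the difference at ωB97M-V/def2-TZVP by the one at B3LYP-D3(BJ)/def2-SVP; eight times out of ten the two lie within 0.9 kcal/mol; the ranking is kept in 55 of 63 ranked pairs; for a single reaction energy the median shift is 11.5 kcal/mol: at least twice a difference's 0.3 kcal/mol; the counts compare one setting with the other and give no verdict on either level. Carried over unchanged, this pair's difference would be off by 1.0 kcal/mol, outside the 0.9 kcal/mol allowed; the trifluoromethyl member stays the lower member, at B3LYP-D3(BJ)/def2-SVP and at ωB97M-V/def2-TZVP.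

How often such an estimate holds was counted on some computed cases of the class; for further cases it may hold less often.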